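`c1cc([C:5]([C:1]2=[C:8]([CH3:4])CCCC2)=[O:9])ccn1>>c1cc(/[C:5](=[C:1]2\CCCC[C:8]2=[CH2:4])[OH:9])ccn1`

`C1CC[C:1]([CH:5]=[O:9])=[C:8]([CH3:4])C1>>C1CC/[C:1](=[CH:5]/[OH:9])[C:8](=[CH2:4])C1`

The two reactions drawn here belong to one class: read from left to right, each is a [1,5] sigmatropic shift of hydrogen from a methyl group, cis to the carbonyl group, to the oxygen of an enone or enal, giving a dienol.

One thing separates the two structures: the group on C5. In the 4-pyridyl member, C5 carries a pyridine ring, joined through the ring carbon opposite the nitrogen; in the hydrogen member, C5 carries a plain hydrogen atom. The first starting material is therefore a ketone and the second an aldehyde. Each molecule is built on a six-membered carbon ring with one double bond in it. In both members that double bond joins C1 and C8. C1 carries the carbonyl carbon C5, with O9 as its oxygen, and C8 carries the methyl carbon C4, with H4 as one of its three hydrogens. The reacting atoms make a chain, C4, C8, C1, C5, O9, and H4 passes from one end of it to the other. In both reactions the H4-O9 bond forms and the H4-C4 bond breaks. In the same step C4-C8 and C1-C5 each rise to a double bond, while C8-C1 and C5-O9 each drop to a single bond. The varied group stands directly on C5, inside the chain, on an atom that trades its double bond to O9 for one to C1. The bond from C5 to that group is drawn alike on both sides. Each product is a dienol with a hydroxyl group on C5, made up of O9 and H4. Its two carbon-carbon double bonds both stand outside the ring, with C4 as a methylene end.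

Two barriers that lie 1.0 kcal/mol or less apart count as too close to call; the numbers compared are electronic energies at B3LYP-D3(BJ)/def2-SVP; each structure is the one optimised in the gas phase, with the solvent model added by a single-point calculation; for either member a barrier is the height above the reactant at its lowest located minimum. The 4-pyridyl member comes to a barrier of 29.3 kcal/mol in the gas phase, the hydrogen member to one of 30.2 kcal/mol, a gap of 0.9 kcal/mol: too close to call. The 4-pyridyl member's barrier stands at 29.9 kcal/mol and the hydrogen member's at 32.1 kcal/mol in a conductor-like polarizable continuum model of acetonitrile; the gap is 2.2 kcal/mol, and the lower barrier is the 4-pyridyl member's. Between the gas phase and the conductor-like model of acetonitrile the two barriers move by +0.6 kcal/mol (the 4-pyridyl member) and +1.9 kcal/mol (the hydrogen member); with its sign, as the hydrogen member's barrier less the 4-pyridyl member's, the gap reads +0.9 kcal/mol and then +2.2 kcal/mol: a move of 1.3 kcal/mol. For the 199 pairs counted in this class, which 138 reactions make up, 1.2 kcal/mol is the median size of a barrier's move and 0.2 kcal/mol that of a gap's; eight of ten gaps move by 0.5 kcal/mol or less; of the 77 pairs with a called gap in the gas phase the order is the same in the conductor-like model of acetonitrile for 65, the other way round for none and too close to call for 12; the class's count takes in this pair too. When a further pair of the class is taken up, the gap in the conductor-like model of acetonitrile is usually found within 0.5 kcal/mol of the gap in the gas phase; a single barrier is another matter: its median move, 1.2 kcal/mol, is at least twice the gap's, 0.2 kcal/mol; the 0.5 kcal/mol comes from the spread of the gaps' moves and says nothing of the error of the continuum model. For this pair the gap's move is 1.3 kcal/mol: beyond the 0.5 kcal/mol that covers eight cases of ten; the order of the two is too close to call in the gas phase and called in the conductor-like model of acetonitrile, with the 4-pyridyl member the lower.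

How often such an estimate holds was counted on some computed cases of the class; for further cases it may hold less often.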